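On the left of `C[SiH:6](C)[O:7]/[CH:3]=[CH:4]\[CH:5]=[N:1]\C1OCCO1>>C[SiH:6](C)[N:1](C1OCCO1)/[CH:5]=[CH:4]\[CH:3]=[O:7]`, a dimethylsilyl group sits on O7, and N1 carries a dioxolane ring, joined through the ring carbon between the two ring oxygens. That ring has five atoms, three carbons and two oxygens. The step drawn here, read from left to right, is a 1,5-shift of a silyl group from oxygen to nitrogen.

What is each molecule? The reactant is a silyl enol ether and an imine in one chain: O7 stands on C3, C3 is double-bonded to C4, C4 is single-bonded to C5, and C5 is double-bonded to N1. The product is an enamine whose chain ends in an aldehyde, with the carbonyl group at C3.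

Which bonds are new and which are gone? N1-Si6 forms and O7-Si6 breaks, as Si6 passes from O7 to N1. C3-O7 rises to a double bond, and C5-C4 rises to a double bond. N1-C5 drops to a single bond, and C4-C3 drops to a single bond.

What stands at the reacting atoms on the product side? N1 holds three single bonds: to Si6, to C5 and to the ring carbon. O7 is bonded to C3 alone, and C3 bears the aldehyde hydrogen.

By reaction energy is meant the difference between the reactant and the product, each at its lowest located minimum; both levels are run on one set of geometries, from B3LYP-D3(BJ)/def2-SVP; electronic energies in the gas phase are used throughout.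

This step's reaction energy is -2.1 kcal/mol at B3LYP-D3(BJ)/def2-SVP and -0.5 kcal/mol at B3LYP-D3(BJ)/def2-TZVP; that is a shift of +1.6 kcal/mol.

Over 38 counted steps of this class, the shift has a median of +1.5 kcal/mol, eight of ten from +1.1 kcal/mol to +2.2 kcal/mol; this step, one of those counted, lies inside that span.

As to a further step of the class, add 1.5 kcal/mol to the value at B3LYP-D3(BJ)/def2-SVP, and the result estimates that step's reaction energy at B3LYP-D3(BJ)/def2-TZVP, usually to within 0.7 kcal/mol (how far that span reaches from its median); it is the shift's spread that the margin measures: how near either level comes to the true value is another matter.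

Worked on this step, -2.1 kcal/mol plus 1.5 kcal/mol makes -0.6 kcal/mol; the calculation at B3LYP-D3(BJ)/def2-TZVP has -0.5 kcal/mol; the difference, 0.1 kcal/mol, is inside the margin; taken over unchanged, the value at B3LYP-D3(BJ)/def2-SVP would lie 1.6 kcal/mol from the one at B3LYP-D3(BJ)/def2-TZVP.

How often such an estimate holds was counted on some computed cases of the class; for further cases it may hold less often.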